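How do the cis and trans lactone paths from this ketene and this aldehyde compare?

Let us start with what the drawings show. The ketene `C[CH:1]=[C:2]=O` carries a methyl group and a hydrogen on C1. C1 is double-bonded to C2, and C2 is double-bonded to the ketene oxygen. The aldehyde `[O:8]=[CH:9]C(F)F` carries a hydrogen and a difluoromethyl group on C9, and C9 is double-bonded to O8. The two substituents to keep in mind are the methyl group on C1 and the difluoromethyl group on C9.

Now the fork. For the cis lactone path the step is `C[CH:1]=[C:2]=O.FC(F)[CH:9]=[O:8]>>C[C@@H:1]1[C:2](=O)[O:8][C@@H:9]1C(F)F`, and for the trans lactone path it is `C[CH:1]=[C:2]=O.FC(F)[CH:9]=[O:8]>>C[C@@H:1]1[C:2](=O)[O:8][C@H:9]1C(F)F`. Two bonds form on each path, C1-C9 and C2-O8. C1-C2 drops to a single bond and C9-O8 drops to a single bond. Each product, the cis lactone `C[C@@H:1]1[C:2](=O)[O:8][C@@H:9]1C(F)F` and the trans lactone `C[C@@H:1]1[C:2](=O)[O:8][C@H:9]1C(F)F`, has a four-membered ring. The bonds are the same on both paths, and the two drawings differ in the handedness at C9. The paths therefore go by their names, cis and trans.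

What could one say from the structures alone? The forecaster pictured the aldehyde coming at the ketene with its difluoromethyl group either tucked over the ketene framework or turned outward. The forecaster reasoned that the tucked arrangement would rotate into the cis lactone. The forecaster argued that this arrangement would gain from close contacts between the polarized carbon-hydrogen bond of that group and the ketene oxygen and pi system. The forecaster reasoned that the two substituents would still stand apart at the transition state because the ring would be open at that point. The forecaster thought that the outward arrangement leading to the trans lactone would lose those contacts and gain little. The forecaster expected that the cis lactone path would have the lower barrier.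

What follows is electronic energy at ωB97M-V/def2-TZVP on geometries from B3LYP-D3(BJ)/def2-SVP in the gas phase wherever nothing else is named, with each barrier counted from the separated molecules. On the two barriers, the blind forecast that the cis lactone path would have the lower barrier does not hold: the barrier in electronic energy above the separated molecules at ωB97M-V/def2-TZVP//B3LYP-D3(BJ)/def2-SVP in the gas phase on the trans lactone path, 20.4 kcal/mol, and that on the cis lactone path, 20.6 kcal/mol, are about the same.

Now you will want the gap itself. The barrier in electronic energy above the separated molecules at ωB97M-V/def2-TZVP//B3LYP-D3(BJ)/def2-SVP in the gas phase of the cis lactone path and that of the trans lactone path lie 0.2 kcal/mol apart, which counts as about the same. The trans lactone path and the cis lactone path lie too close to name a winner.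

Next, what do the two transition states look like from the side of the bonds? Bond orders are the tool for asking how far C1-C9 and C2-O8 have come. The bond orders are of Wiberg's kind, in the IAO basis, at B3LYP-D3(BJ)/def2-SVP. As for the place on the path, the transition state is early in both paths. And how far have the forming bonds come on each path? The two paths are about the same in the mean share of their change in bond order that the two forming bonds have made, the share of its change in bond order that C1-C9 has made and the share of its change in bond order that C2-O8 has made, all at the transition state. The difference between the two transition states lies in their synchronicity: the synchronicity at the transition state of the cis lactone path, 0.90, is larger than that at the transition state of the trans lactone path, 0.80.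

Then look beyond the transition states to the lactones themselves. For the step as a whole, the reaction energy in electronic energy between the separate, relaxed molecules of the two sides at ωB97M-V/def2-TZVP//B3LYP-D3(BJ)/def2-SVP in the gas phase on the cis lactone path, -38.1 kcal/mol, is higher than that on the trans lactone path, -39.7 kcal/mol.

The last thing to set beside all this is the pair of barriers from the geometry calculations themselves. The barrier in electronic energy above the separated molecules at B3LYP-D3(BJ)/def2-SVP in the gas phase on the trans lactone path, 17.6 kcal/mol, and that on the cis lactone path, 17.1 kcal/mol, are about the same.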